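Begin with me at the reactant end of the path, where every bond stands as drawn on the left. Here is the whole reaction: `Fc1ccc([C:4]#[N+:2][CH2-:7])cc1.c1ccc([C:3]#[CH:9])nc1>>Fc1ccc([C:4]2=[N:2][CH2:7][C:3](c3ccccn3)=[CH:9]2)cc1`. As drawn, from left to right, this step is a 1,3-dipolar cycloaddition of a nitrile ylide to an alkyne.

Take the left side one molecule at a time. The one with the fluorine is `Fc1ccc([C:4]#[N+:2][CH2-:7])cc1`. Read it from the ring: a benzene ring with the fluorine para to the attachment point carries C4. C4 is triple-bonded to N2, and N2 carries the formal positive charge. N2 is bonded to C7, a methylene end with the formal negative charge. You therefore have a chain of three atoms, C4, N2 and C7, with a carbon at each end. The second molecule is `c1ccc([C:3]#[CH:9])nc1`. A pyridine ring, joined through the carbon next to its nitrogen, carries C3. C3 is triple-bonded to C9, and C9 is the terminal carbon with its one hydrogen.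

Now compare the right side, `Fc1ccc([C:4]2=[N:2][CH2:7][C:3](c3ccccn3)=[CH:9]2)cc1`. This molecule has a five-membered ring with one nitrogen in it. Go through the labels and you see that C4 is now bonded to C9 and C7 to C3. Two bonds form, C4-C9 and C7-C3. C9-C3 and C4-N2, drawn triple on the left, are drawn double on the right. The pyridine ring stays on C3 and the fluorophenyl ring stays on C4.

Two things are open at this point, and I want you to keep them in mind: where the transition state lies on the path, and how high it stands.

You need two conventions for what comes next. The level is B3LYP-D3(BJ)/def2-SVP in the gas phase and the energies are given in electronic energy, unless something else is named; a barrier is counted from the complex of the two partners. By bond order is meant the Wiberg bond order in the IAO basis, by charge the IAO charge.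

How far apart are C4 and C9, and C7 and C3, at the start of the stretch? At 1% of the stretch of the path in which the bonds change the electronic energy at B3LYP-D3(BJ)/def2-SVP in the gas phase is 6.6 kcal/mol above the complex of the two partners, with C4-C9 at 2.66 Å (bond order 0.08), C7-C3 at 2.97 Å (0.04).

Where does the transition state lie? The transition state lies at 29% of the stretch of the path in which the bonds change.

And how high is it? The climb comes out in the calculation as a 9.0 kcal/mol barrier in electronic energy above the complex of the two partners at B3LYP-D3(BJ)/def2-SVP in the gas phase. Beside it stands a 10.8 kcal/mol barrier in electronic energy above the complex of the two partners at ωB97M-V/def2-TZVP//B3LYP-D3(BJ)/def2-SVP in the gas phase.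

How far have the bonds come at that point? Judged by how far the bond changes have come at the transition state, 18% on average (under 40% early, over 60% late), the transition state is early; the per cent of the stretch says where it lies on the way, which is another measure. The path runs in one stage.

What do you see at C4-C9 and C7-C3 on the other side of the transition state? At 75% of the stretch of the path in which the bonds change the electronic energy at B3LYP-D3(BJ)/def2-SVP in the gas phase is 27.1 kcal/mol below the complex of the two partners, with C4-C9 at 1.87 Å (bond order 0.83), C7-C3 at 1.91 Å (0.76).

At 75% of that stretch the path is not yet at its end: the energy there lies 64.1 kcal/mol above the minimum at the product end of the path. For the step as drawn, the calculation has a reaction energy of -91.2 kcal/mol in electronic energy between the minima at the two ends of the path at B3LYP-D3(BJ)/def2-SVP in the gas phase.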